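`COC(=O)[C:8]1=[C:6](Oc2ccccc2)[N:9](C)[C:3](=[O:2])[C:4]1=[O:5]>>COC(=O)[C:8](/[C:6](Oc1ccccc1)=[N:9]/C)=[C:4]=[O:5].[C-:3]#[O+:2]`

`COC(=O)[C:8]1=[C:6](c2ccccc2F)[N:9](C)[C:3](=[O:2])[C:4]1=[O:5]>>COC(=O)[C:8](/[C:6](c1ccccc1F)=[N:9]/C)=[C:4]=[O:5].[C-:3]#[O+:2]`

Each of the two reactions drawn here, read from left to right, is a loss of carbon monoxide from a pyrrole-2,3-dione to an imidoylketene.

One group on one ring carbon is all that separates these two structures. The phenoxy member carries a phenoxy group on C6, attached through its oxygen. The 2-fluorophenyl member carries a 2-fluorophenyl group on C6, attached directly through a ring carbon, with the fluorine on the neighbouring position of that aromatic ring. Everything else in the two molecules is identical.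

Each reactant is a five-membered ring holding one nitrogen and four carbons. Going round the ring from the nitrogen, N9 carries a methyl group and is bonded to the carbonyl carbon C3. C3 is bonded to the second carbonyl carbon, C4, which is bonded to C8, and C8 carries the methyl ester. C8 is double-bonded to C6, and C6 closes the ring to N9.

Two bonds break in both reactions: N9-C3 and C3-C4. This frees C3 with O2 as carbon monoxide, with C3-O2 rising to a triple bond, and opens the ring. N9-C6 rises to a double bond, giving an imine that keeps its methyl group on N9. C8-C6 drops to a single bond, and C4-C8 rises to a double bond, which makes C4 and O5 the ketene end on C8.

The changed group sits on C6, directly bonded to N9, one end of a breaking bond. The two products of each reaction are the open-chain imidoylketene, still carrying the group on C6, and carbon monoxide.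

Both kinds of energy rest on the geometries computed at B3LYP-D3(BJ)/def2-SVP, and the harmonic frequencies are computed there too; no lower barrier is named where the two lie within 1.0 kcal/mol; either member's barrier starts from the reactant at its lowest located minimum; the numbers compared are barriers at B3LYP-D3(BJ)/def2-SVP in the gas phase; a free energy here means 298.15 K and an ideal gas at 1 atm for every molecule.

In electronic energy the calculation gives 42.7 kcal/mol for the phenoxy member and 45.4 kcal/mol for the 2-fluorophenyl member: the phenoxy member has the lower barrier, by 2.7 kcal/mol.

The phenoxy member comes to a barrier of 38.7 kcal/mol in free energy, the 2-fluorophenyl member to one of 41.1 kcal/mol; the gap is 2.4 kcal/mol, and the lower barrier is the phenoxy member's.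

With the change of the kind of energy the phenoxy member's barrier moves by -4.0 kcal/mol and the 2-fluorophenyl member's by -4.3 kcal/mol: the gap (the 2-fluorophenyl member's barrier less the phenoxy member's) goes from +2.7 kcal/mol to +2.4 kcal/mol and so moves by 0.3 kcal/mol.

With 218 pairs of 155 reactions of this class counted, a gap moves by 0.3 kcal/mol in the median where a barrier moves by 4.6 kcal/mol (sizes alone), and by 0.7 kcal/mol or less in eight pairs of ten; 152 of the pairs have a gap that is called in electronic energy: in free energy the order is kept in 146 of these, turned round in none and too close to call in 6; this pair is among those counted.

Should a further pair of this class come up, the estimate of the gap in free energy is the gap in electronic energy, to within 0.7 kcal/mol in eight cases of ten; the barriers themselves move at least twice as far: 4.6 kcal/mol in the median against 0.3 kcal/mol; these numbers leave aside how near the harmonic treatment comes to the truth.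

This pair's gap moves by 0.3 kcal/mol, within the allowance of 0.7 kcal/mol; the pair's order holds: the phenoxy member has the lower barrier in electronic energy and in free energy.

How often such an estimate holds was counted on some computed cases of the class; for further cases it may hold less often.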